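Each carbon of the alkene `O=[N+]([O-])/[CH:7]=[CH:4]/C1CC1` bears one group besides its hydrogen: a nitro group on C7 and a cyclopropyl group on C4, drawn trans to each other across the double bond. Its partner `[CH2:3]=[O+:2][O-:8]` has no substituent on carbon: C3 is a methylene end, doubly bonded to O2, which carries a formal positive charge, and O2 is joined to the terminal O8, which carries a formal negative charge. With these atoms labelled, the step as drawn is `[CH2:3]=[O+:2][O-:8].O=[N+]([O-])/[CH:7]=[CH:4]/C1CC1>>O=[N+]([O-])[C@@H:7]1[O:8][O:2][CH2:3][C@H:4]1C1CC1`. As drawn, from left to right, this step is a 1,3-dipolar cycloaddition of a carbonyl oxide to an alkene.

Two molecules stand on the left and one on the right, the product `O=[N+]([O-])[C@@H:7]1[O:8][O:2][CH2:3][C@H:4]1C1CC1`. It contains a five-membered ring of three carbon atoms and two adjacent oxygen atoms. Two bonds form: C3-C4 joins the methylene end to the carbon bearing the cyclopropyl group, and O8-C7 joins the terminal oxygen to the carbon bearing the nitro group. The C3-O2 double bond drops to a single bond. C4-C7 drops to a single bond as well. No pair of atoms joined on the left is parted on the right. The formal charges on O2 and O8 are absent from the product. Both C7 and C4 are drawn there with a defined configuration.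

A single level serves throughout, B3LYP-D3(BJ)/def2-SVP in the gas phase, for geometries and harmonic frequencies too; both reaction energies are taken between the separate, relaxed molecules of the two sides, the reactant side's energy being taken off the product side's; throughout this class two molecules become one. This step has an electronic reaction energy of -65.7 kcal/mol; with zero-point energy it stands at -60.7 kcal/mol: a correction of +5.0 kcal/mol. Every vibration keeps some energy even at absolute zero, its zero-point energy; where two molecules join, part of their translation and rotation turns into new vibrations, which add to the product side's zero-point energy. Over 22,029 computed steps of every class in which two molecules become one (up to 28 non-hydrogen atoms), the median correction is +4.5 kcal/mol, four in five from +3.4 kcal/mol to +5.6 kcal/mol; a step of an unknown class can go by this: add 4.5 kcal/mol to its electronic reaction energy, give or take 1.1 kcal/mol. That margin comes from the classes counted, most of them cycloadditions, and holds less often outside them. Counting this class alone, 241 steps give a median correction of +5.1 kcal/mol, four in five between +4.5 kcal/mol and +5.5 kcal/mol; this step's own correction lies inside that range. With the class known, add 5.1 kcal/mol to a further step's electronic reaction energy to get the one with zero-point energy, with a margin of 0.6 kcal/mol, as far as that range reaches from the median; neither margin says how accurate a reaction energy is at this level: each measures the spread of the correction. On this step, by the count of molecules alone, -65.7 kcal/mol plus 4.5 kcal/mol gives -61.2 kcal/mol, 0.5 kcal/mol from the computed -60.7 kcal/mol: inside the count's margin of 1.1 kcal/mol. With the class known, -65.7 kcal/mol plus 5.1 kcal/mol comes to -60.6 kcal/mol, which leaves 0.1 kcal/mol to the computed -60.7 kcal/mol, inside the class's margin of 0.6 kcal/mol; on this step the class's rule is the closer of the two.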